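I start with the bonds, reading them off `CC(=O)[CH:2]=[N+:6]=[N-:9].FC(F)(F)[C:7]#[N:3]>>CC(=O)[C@H:2]1[N:6]=[N:9][N:3]=[C:7]1C(F)(F)F`. C2-C7 forms. N9-N3 forms. C2-N6 drops to a single bond. C7-N3 ends as a double bond, drawn triple on the left. C2 carries the carbonyl group and C7 carries the trifluoromethyl group. C2, N6, N9, N3 and C7 end up in a ring of five atoms.

As drawn, from left to right, this step is a 1,3-dipolar cycloaddition of a diazo compound to a nitrile.

What is open? How high is the barrier? And which of the numbers for this saddle point do I call the barrier, once I vary the kind of energy, the method and the medium?

Before any number, I fix my terms: what follows is electronic energy at ωB97M-V/def2-TZVP on geometries from B3LYP-D3(BJ)/def2-SVP in the gas phase wherever nothing else is named, with each barrier counted from the separated molecules. On that footing I start from a barrier in electronic energy above the separated molecules at ωB97M-V/def2-TZVP//B3LYP-D3(BJ)/def2-SVP in the gas phase that comes to 17.2 kcal/mol.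

Now the kinds of energy, taken in turn. Zero-point energy is the vibrational energy that a molecule keeps even in its lowest vibrational state. With it included, I have a barrier in electronic energy with zero-point energy above the separated molecules at ωB97M-V/def2-TZVP//B3LYP-D3(BJ)/def2-SVP in the gas phase that comes to 18.1 kcal/mol. Enthalpy is next, and I write down a barrier in enthalpy above the separated molecules at ωB97M-V/def2-TZVP//B3LYP-D3(BJ)/def2-SVP in the gas phase that comes to 17.7 kcal/mol. Free energy brings me to a barrier in free energy (harmonic, 1 atm) above the separated molecules at ωB97M-V/def2-TZVP//B3LYP-D3(BJ)/def2-SVP in the gas phase that comes to 30.2 kcal/mol. Treating the low modes differently, I reach a barrier in free energy (low modes after Grimme, 1 atm) above the separated molecules at ωB97M-V/def2-TZVP//B3LYP-D3(BJ)/def2-SVP in the gas phase that comes to 31.0 kcal/mol. Back with harmonic modes, the other standard state gives a barrier in free energy (harmonic, 1 M) above the separated molecules at ωB97M-V/def2-TZVP//B3LYP-D3(BJ)/def2-SVP in the gas phase that comes to 28.3 kcal/mol. With both changes in place, I arrive at a barrier in free energy (low modes after Grimme, 1 M) above the separated molecules at ωB97M-V/def2-TZVP//B3LYP-D3(BJ)/def2-SVP in the gas phase that comes to 29.1 kcal/mol.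

Next I keep the structures and swap the method. Keeping the structures of the saddle point and of the minima on both sides as B3LYP-D3(BJ)/def2-SVP gave them, the barrier in electronic energy above the separated molecules in the gas phase is 13.6 kcal/mol at B3LYP-D3(BJ)/def2-SVP, 14.8 kcal/mol at M06-2X/6-31G(d), 19.2 kcal/mol at M06-2X/def2-TZVP, 15.7 kcal/mol at PBE0-D3(BJ)/def2-TZVP and 17.2 kcal/mol at ωB97M-V/def2-TZVP. I take the shifts in turn. Set against B3LYP-D3(BJ)/def2-SVP, M06-2X/6-31G(d)//B3LYP-D3(BJ)/def2-SVP raises the barrier, counted from the separated molecules, by 1.2 kcal/mol, both in electronic energy in the gas phase. Then, set against B3LYP-D3(BJ)/def2-SVP, M06-2X/def2-TZVP//B3LYP-D3(BJ)/def2-SVP raises the barrier, counted from the separated molecules, by 5.6 kcal/mol, both in electronic energy in the gas phase. And set against B3LYP-D3(BJ)/def2-SVP, PBE0-D3(BJ)/def2-TZVP//B3LYP-D3(BJ)/def2-SVP raises the barrier, counted from the separated molecules, by 2.1 kcal/mol, both in electronic energy in the gas phase.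

The medium comes last, and I go through the continuum models one by one. Going from the gas phase to a conductor-like polarizable continuum model of acetonitrile at B3LYP-D3(BJ)/def2-SVP, in electronic energy, moves the barrier, counted from the separated molecules, by 0.7 kcal/mol, which counts as about the same. Then, going from the gas phase to the SMD (solvation model based on density) continuum model of acetonitrile at B3LYP-D3(BJ)/def2-SVP, in electronic energy, lowers the barrier, counted from the separated molecules, by 1.9 kcal/mol. For the other solvent, going from the gas phase to a conductor-like polarizable continuum model of toluene at B3LYP-D3(BJ)/def2-SVP, in electronic energy, moves the barrier, counted from the separated molecules, by 0.3 kcal/mol, which counts as about the same. And going from the gas phase to the SMD (solvation model based on density) continuum model of toluene at B3LYP-D3(BJ)/def2-SVP, in electronic energy, moves the barrier, counted from the separated molecules, by 0.5 kcal/mol, which counts as about the same.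

Where does the step lead, once the ring stands? I get a -3.1 kcal/mol reaction energy in electronic energy between the minima at the two ends of the path at B3LYP-D3(BJ)/def2-SVP in the gas phase. I record a -8.2 kcal/mol reaction energy in electronic energy between the minima at the two ends of the path at ωB97M-V/def2-TZVP//B3LYP-D3(BJ)/def2-SVP in the gas phase.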